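Question: in `[CH:1]#[N+:4][CH2-:5].C1CC1[N:6]=[CH2:9]>>C1CC1[N:6]1[CH2:5][N:4]=[CH:1][CH2:9]1`, C1-C9 and C5-N6 have to be made; which bonds are lost, and what stands on each side?

The step drawn here, read from left to right, is a 1,3-dipolar cycloaddition of a nitrile ylide to an imine.

No pair of atoms joined in the reactants comes apart. C9-N6 drops to a single bond, and the triple bond of the nitrile ylide appears as a double bond in the product. The nitrile ylide `[CH:1]#[N+:4][CH2-:5]` has its three heavy atoms in a chain with N4 at the centre, formally positive; C1 at one end bears one hydrogen, and C5 at the other end bears two hydrogens and the formal negative charge. The imine `[CH2:9]=[N:6]C1CC1` has a methylene end, C9, and N6 bears a cyclopropyl group. The product `C1=NCN(C2CC2)C1` is a five-membered ring holding two nitrogen atoms and one carbon-nitrogen double bond. Its ring closes through the two new bonds, which tie the ends of the ylide chain to the two atoms of the imine double bond. Both formal charges of the ylide are absent from the product.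

Energies, geometries and harmonic frequencies alike come from B3LYP-D3(BJ)/def2-SVP, gas phase; the class is one in which two molecules become one; each reaction energy is the difference between the separate, relaxed molecules of the two sides: what the product side has, less what the reactant side has; 298.15 K, every species an ideal gas at 1 atm. This step's reaction energy is -61.7 kcal/mol in electronic energy and -43.2 kcal/mol in free energy: a correction of +18.5 kcal/mol. The entropy term alone comes to +13.8 kcal/mol: the product is one molecule where two moved and turned freely, and that motion is now vibration; zero-point energy and thermal enthalpy make up the other +4.7 kcal/mol of the correction. For the 22,021 computed steps of whatever class in which two molecules become one, the largest with 28 non-hydrogen atoms, +18.1 kcal/mol is the median correction, and from +16.1 kcal/mol to +19.7 kcal/mol lie four in five; without a class to go by, the estimate is the electronic reaction energy plus 18.1 kcal/mol, give or take 2.0 kcal/mol. The margin is too narrow for some kinds of joining, though, whose correction is only about 15 kcal/mol. +19.3 kcal/mol is the median correction of 45 counted steps of this one class; four in five of them lie from +18.7 kcal/mol to +20.1 kcal/mol; this step lies under that range. The reaction energy in free energy of a further step of this class is estimated by its electronic reaction energy plus 19.3 kcal/mol, the margin being 0.8 kcal/mol, as far as that range reaches from the median; neither margin says how accurate a reaction energy is at this level: each measures the spread of the correction. For this step the count of molecules alone leads to -43.6 kcal/mol, the calculation to -43.2 kcal/mol: a gap of 0.4 kcal/mol, inside the count's margin of 2.0 kcal/mol. With the class known, -61.7 kcal/mol plus 19.3 kcal/mol comes to -42.4 kcal/mol, which leaves 0.8 kcal/mol to the computed -43.2 kcal/mol, inside the class's margin of 0.8 kcal/mol; on this step the rule by the count of molecules is the closer of the two; a step beyond the end of the class's range that lies nearer the median can still lie inside the class's margin, which is that range's longer side.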